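Which groups sit on or next to the reacting atoms of `CC(=O)[N-:4][N+:7](C)=[CH2:6].c1csc([C:2]#[CH:9])c1>>CC(=O)[N:4]1[N:7](C)[CH2:6][C:2](c2cccs2)=[CH:9]1`? On the left, an acetyl group sits on N4, a methyl group sits on N7, and C6 is a methylene end with two hydrogens. In the alkyne, a thiophene ring sits on C2, joined through the ring carbon next to sulfur, and C9 bears one hydrogen.

As drawn, from left to right, this step is a 1,3-dipolar cycloaddition of an azomethine imine to an alkyne.

What is each molecule? The molecule `[CH2:6]=[N+:7](C)[N-:4]C(C)=O` holds a row of three atoms, C6, N7 and N4, with a formal positive charge on N7 and a formal negative charge on N4. C6 is double-bonded to N7, and N4 is singly bonded to N7. The molecule `[CH:9]#[C:2]c1cccs1` carries no formal charge and holds the triple bond C2-C9, with C9 as its terminal carbon.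

Which atoms join? The two ends of the row, C6 and N4, are the atoms that bond to the alkyne carbons. C6-C2 forms between the methylene end and the carbon that bears the thiophene ring. N4-C9 forms between the nitrogen that bears the acetyl group and the carbon that bears the hydrogen.

What becomes of the bonds already there? C6-N7 drops to a single bond. C2-C9 drops to a double bond.

What is new in the product? The molecule `CC(=O)[N:4]1[CH:9]=[C:2](c2cccs2)[CH2:6][N:7]1C` has a five-membered ring of two nitrogens and three carbons, and it carries no formal charge. The acetyl group, the methyl group and the thiophene ring stay on N4, N7 and C2.

Both barriers count from the separated molecules, at B3LYP-D3(BJ)/def2-SVP in the gas phase, with geometries and harmonic frequencies of that level; in this class two molecules meet at the saddle point. The energy that vibrations keep at absolute zero, the zero-point energy, differs between starting point and saddle point: that difference is added. 7.5 kcal/mol in electronic energy, 8.4 kcal/mol with zero-point energy: a correction of +0.9 kcal/mol. 54 reactions counted for the class: a median correction of +1.0 kcal/mol, four in five between +0.7 kcal/mol and +1.2 kcal/mol. A margin of 0.3 kcal/mol around the electronic barrier plus 1.0 kcal/mol took in at least four in five of these reactions: keep it for a further reaction. Here: 7.5 kcal/mol plus 1.0 kcal/mol makes 8.5 kcal/mol, against 8.4 kcal/mol computed: 0.1 kcal/mol apart, inside the margin.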